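What does this molecule do in the step `N[NH:3][C:9](=[O:5])/[CH:6]=[N:1]\O>>N[NH:3][N:1](O)[CH:6]=[C:9]=[O:5]`, and what margin do I keep on a barrier of its kind? Let us take it slowly, from the drawing. N3 bears an amino group and one hydrogen and is bonded to the carbonyl carbon C9, which holds O5; C9 is bonded to C6, which bears one hydrogen and is double-bonded to N1, and N1 carries a hydroxyl group. What changes in this step is this: a nitrogen-nitrogen bond forms, a carbon-nitrogen bond breaks, a carbon-carbon single bond becomes a double bond and a carbon-nitrogen double bond becomes a single bond; the class of this step holds steps that start from one molecule, taken from a public data set and computed anew, that share one pattern of such changes with it. Membership goes by the changing bonds and by which of them share an atom, not by what else the molecule bears; the largest member has 9 non-hydrogen atoms. The reactant is one open chain, a hydrazide with an oxime carbon on its carbonyl carbon. Now look at N3 and N1: in the drawing C9 and C6 stand between them, and the new N3-N1 bond joins them directly. In the same step N3-C9 breaks, so N3 exchanges a carbon neighbour for a nitrogen neighbour. C6-N1 drops to a single bond and C9-C6 rises to a double bond. N3, C9, C6 and N1 form a four-membered ring at the saddle point, and O5 lies outside it. What is new in the product is a chain of three nitrogen atoms, with N1 now bearing N3, the hydroxyl group and C6, and a ketene end, in which C9 bears C6 and O5 alone. In this class one molecule passes through the saddle point; level, geometries and harmonic frequencies: B3LYP-D3(BJ)/def2-SVP; an ideal gas, 298.15 K, 1 atm; barriers count from the minimum at the reactant end of the path. Zero-point energy, thermal enthalpy and entropy all change on the way up; the first two changes, and minus the temperature times the third, make the electronic barrier a free energy of activation. In free energy the barrier of this step reads 79.0 kcal/mol, in electronic energy 81.1 kcal/mol: they differ by the correction, -2.1 kcal/mol. The class is counted over 56 steps: their median correction is -1.5 kcal/mol, and four in five of them fall between -2.5 kcal/mol and -0.6 kcal/mol; the step told here lies inside that range. With 1.5 kcal/mol taken off, the electronic barrier met the barrier in free energy within 1.0 kcal/mol in at least four of five counted steps; the same serves for a further step of the class. What the median correction gives here, 79.6 kcal/mol, misses the computed 79.0 kcal/mol by 0.6 kcal/mol: inside the margin.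

How often such an estimate holds was counted on some computed cases of the class; for further cases it may hold less often.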